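`CO/[C:6](=[CH:7]/C)[O:8][B:5](C)C.C[CH:4]=[O:2]`

The bonds to settle are C7-C4, B5-O2 and O8-B5, all read off the reaction as drawn: `CO/[C:6](=[CH:7]/C)[O:8][B:5](C)C.C[CH:4]=[O:2]>>CO[C:6]([C@@H:7](C)[C@H:4](C)[O:2][B:5](C)C)=[O:8]`. As drawn, from left to right, this step is an aldol addition of a boron enolate to an aldehyde over a ring of six in which boron passes from the enolate's oxygen to the aldehyde's.

The left side holds two molecules. The boron enolate `C/[CH:7]=[C:6](/OC)[O:8][B:5](C)C` has a carbon-carbon double bond between C6 and C7. C6 carries a methoxy group and O8, and C7 carries one hydrogen and a methyl group. O8 is joined to B5, which bears two methyl groups. The partner is acetaldehyde `C[CH:4]=[O:2]`, in which C4 carries one hydrogen and a methyl group and is double-bonded to O2. The right side holds one molecule, `CO[C:6](=[O:8])[C@@H:7](C)[C@H:4](C)[O:2][B:5](C)C`, a methyl ester. C7-C4 is a new carbon-carbon bond, and B5-O2 is a new bond from boron to the former aldehyde oxygen. O8-B5 breaks. C6-O8 rises to a double bond, the carbonyl of the ester. C7-C6 drops to a single bond, and O2-C4 drops to a single bond. In the product, the ester carbon C6 is bonded to C7, and O2, with B5 and its two methyl groups, is bonded to C4. C7 and C4 are neighbouring stereocentres, each drawn with one defined configuration. The double bond of the enolate is drawn with one defined geometry.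

One set of geometries, optimised at B3LYP-D3(BJ)/def2-SVP, serves both levels; the comparison is of electronic energies in the gas phase; a reaction energy is the difference between the separate, relaxed molecules of the two sides. At M06-2X/def2-TZVP this step's reaction energy is -42.9 kcal/mol; at ωB97M-V/def2-TZVP it is -44.3 kcal/mol; that is a shift of -1.4 kcal/mol. Over 54 counted steps of this class, the median shift is -0.7 kcal/mol and eight of ten fall between -1.0 kcal/mol and -0.2 kcal/mol; this step, one of those counted, lies under that span. For a further step in this class, take 0.7 kcal/mol off its reaction energy at M06-2X/def2-TZVP to estimate the one at ωB97M-V/def2-TZVP; 0.5 kcal/mol is the margin, as far as that span reaches from the median; the margin tells how well the one level can stand in for the other in this class, not how accurate either is. Worked on this step, -42.9 kcal/mol less 0.7 kcal/mol makes -43.6 kcal/mol, against -44.3 kcal/mol at ωB97M-V/def2-TZVP, a gap of 0.7 kcal/mol, outside the margin.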